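The forecaster thought at once of a shift: one carbon group should leave one end of a three-carbon frame and attach at the other. I write the step down before going on: `[H]/N=[CH:4]\[CH:2](C)[C:5](N)=[C:3]=C>>[H]/N=[CH:4]\[C:3](=C)/[C:5](N)=[CH:2]\C`.

I read the drawing myself. In the reactant `[H]/N=[CH:4]\[CH:2](C)[C:5](N)=[C:3]=C` the imine carbon C4 is bonded to C2. C2 also bears a methyl group and is bonded to C5. C5 bears the amino group and is double-bonded to C3. C3 is double-bonded again to a terminal methylene carbon. In the product `[H]/N=[CH:4]\[C:3](=C)/[C:5](N)=[CH:2]\C` C4 is bonded to C3. So C4-C2 breaks. C3-C4 forms. C5-C3 drops to a single bond. C5-C2 rises to a double bond. The atoms C2, C5, C3 and C4 make the ring of four atoms.

Now the forecaster's argument for the barrier. The forecaster reasoned that such a shift of a saturated group would be very costly. It reasoned that the imine pi system on C4 could engage both ends of the frame at once. It thought that the amino group on C5 could push electron density into the frame, so that the transition state would take on separated-charge character. The forecaster pictured negative charge on the migrating group and positive charge near the amino nitrogen. Both effects should bring the cost below that of an unassisted alkyl shift. The forecaster judged the migration to be formally disfavoured and tightly bridged, so it expected the cost to stay high all the same.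

Next its geometry. The forecaster expected C4 to bridge C2 and C3 almost evenly, with both partial bonds stretched and alike in length. It expected the breaking bond to be slightly the longer one, because it thought the energy released would pull the structure a little toward the reactant side, but that inference was mistaken: such a pull would shorten the breaking bond and lengthen the forming one. The guess for the transition state was central.

I turn to the calculation, geometry first. The saddle point shows C4-C2 at 1.88 Å and C3-C4 at 1.90 Å at the transition state. I want bond orders next, and their meaning has to be fixed: the charges are IAO charges and the bond orders are of Wiberg's kind, in the IAO basis, at B3LYP-D3(BJ)/def2-SVP on the data set's geometries. The two bonds to C4 come with a C4-C2 bond order of 0.52 at the transition state and a C3-C4 bond order of 0.50. The frame itself has a C5-C3 bond order of 1.16 and a C5-C2 bond order of 1.14. On how far the change has come: on average the two forming and breaking bonds stand at 47% of their change in bond order. On the two against each other: C3-C4 and C4-C2 are about equally far along at the transition state. I check the charges as well. The calculation gives C4 with a charge of 0.09 e at the transition state, C3 with a charge of -0.13 e and C2 with a charge of -0.21 e.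

Now I need energies, and a convention for them: the level is B3LYP-D3/TZVP in the gas phase and the energies are given in electronic energy, unless something else is named; a barrier is counted from the reactant as the data set optimised it on its own. The energies are the RGD1 data set's own, at B3LYP-D3/TZVP; the set assigned the saddle point to this reaction with a trained classifier and reports no path followed from it at a DFT level; bond orders and charges are ours, at B3LYP-D3(BJ)/def2-SVP on the data set's geometries. The data set lists this step in the opposite direction: the side told here as the reactant is the one that it lists as the product, and the barrier told here is counted from the data set's own energies of the saddle point and of that side.

How high is the saddle point? The calculation gives a barrier in electronic energy at B3LYP-D3/TZVP in the gas phase (above the reactant as the data set optimised it on its own) that comes to 64.3 kcal/mol. Between the two sides it gives a -14.4 kcal/mol reaction energy in electronic energy at B3LYP-D3/TZVP in the gas phase (between the molecules of the two sides, each as the data set optimised it on its own). For the way back it gives a reverse barrier of 78.7 kcal/mol in electronic energy at B3LYP-D3/TZVP in the gas phase (above the product as the data set optimised it on its own).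

I go through the verdicts one at a time. On the barrier: the blind forecast of 34.0 kcal/mol for the barrier in electronic energy at B3LYP-D3/TZVP in the gas phase (above the reactant as the data set optimised it on its own) was 30.3 kcal/mol too low. On the breaking bond: the blind forecast of 2.20 Å for C4-C2 at the transition state was 0.32 Å too long. On the forming bond: the forecast of 2.15 Å for C3-C4 was 0.25 Å too long. On the position of the transition state: the blind forecast that the transition state would be central holds: this is a central transition state.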